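`C[CH:9]=[N+:3]=[N-:6].C[C:5](C(=O)C(F)(F)F)=[CH2:8]`

C9 carries a methyl group and one hydrogen, and it is bonded to N3, which is bonded to the end nitrogen N6. C8 is a methylene end. Its neighbour C5 carries a methyl group and a ketone carbonyl, and the far side of that carbonyl bears the trifluoromethyl group. The step as drawn is `C[CH:9]=[N+:3]=[N-:6].C[C:5](C(=O)C(F)(F)F)=[CH2:8]>>C[C@H:9]1[N:3]=[N:6][C@@:5](C)(C(=O)C(F)(F)F)[CH2:8]1`. The step drawn here, read from left to right, is a 1,3-dipolar cycloaddition of a diazo compound to an alkene.

Which bonds change? Two bonds form, C9-C8 and N6-C5. C9-N3 drops to a single bond, and C8-C5 drops to a single bond. The product holds a ring of five atoms: C9, N3, N6, C5 and C8. The transition state is s-cis: the carbonyl group on C5 has its oxygen on the same side of its bond to C5 as the double bond C8-C5.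

What might the structures promise? The forecaster reasoned that the trifluoromethyl ketone would strongly activate the alkene. It expected the two substituents on C5 to raise the barrier somewhat. It reasoned that two pi bonds would be traded for two sigma bonds. The nitrogen-nitrogen double bond should stay, and the reaction should run strongly downhill. The forecaster expected a small penalty from the quaternary centre and from the ketone's lost conjugation.

How high is the barrier? For the numbers that answer this, here the level is ωB97M-V/def2-TZVP//B3LYP-D3(BJ)/def2-SVP in the gas phase, energies are told in electronic energy and a barrier is measured from the separated molecules, save where something else is named. The calculation gives a barrier of 5.0 kcal/mol above the separated molecules, in electronic energy at ωB97M-V/def2-TZVP//B3LYP-D3(BJ)/def2-SVP in the gas phase. The blind forecast of 10.0 kcal/mol for the barrier in electronic energy above the separated molecules at ωB97M-V/def2-TZVP//B3LYP-D3(BJ)/def2-SVP in the gas phase lies 5.0 kcal/mol over the calculated value.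

What becomes of that barrier in the other kinds of energy? Zero-point energy is the vibrational energy that a molecule keeps even at absolute zero. With it included, the saddle point has a barrier of 6.8 kcal/mol above the separated molecules, in electronic energy with zero-point energy at ωB97M-V/def2-TZVP//B3LYP-D3(BJ)/def2-SVP in the gas phase. Enthalpy comes next, with a barrier of 6.0 kcal/mol above the separated molecules, in enthalpy at ωB97M-V/def2-TZVP//B3LYP-D3(BJ)/def2-SVP in the gas phase. Free energy brings a barrier of 20.2 kcal/mol above the separated molecules, in free energy (harmonic, 1 atm) at ωB97M-V/def2-TZVP//B3LYP-D3(BJ)/def2-SVP in the gas phase. Going from electronic energy to free energy (harmonic, 1 atm) at B3LYP-D3(BJ)/def2-SVP in the gas phase raises the barrier, counted from the separated molecules, by 15.2 kcal/mol. Treating the low modes separately yields a barrier of 20.4 kcal/mol above the separated molecules, in free energy (low modes after Grimme, 1 atm) at ωB97M-V/def2-TZVP//B3LYP-D3(BJ)/def2-SVP in the gas phase. The other standard state comes with a barrier of 18.3 kcal/mol above the separated molecules, in free energy (harmonic, 1 M) at ωB97M-V/def2-TZVP//B3LYP-D3(BJ)/def2-SVP in the gas phase. Its counterpart for the low modes is a barrier of 18.5 kcal/mol above the separated molecules, in free energy (low modes after Grimme, 1 M) at ωB97M-V/def2-TZVP//B3LYP-D3(BJ)/def2-SVP in the gas phase.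

Where does the step lead? The geometry method alone assigns a -24.9 kcal/mol reaction energy between the minima at the two ends of the path, in electronic energy at B3LYP-D3(BJ)/def2-SVP in the gas phase. The path itself ends with a -33.2 kcal/mol reaction energy between the minima at the two ends of the path, in electronic energy at ωB97M-V/def2-TZVP//B3LYP-D3(BJ)/def2-SVP in the gas phase. The pyrazoline ring closes with a -37.7 kcal/mol reaction energy between the separate, relaxed molecules of the two sides, in electronic energy at ωB97M-V/def2-TZVP//B3LYP-D3(BJ)/def2-SVP in the gas phase. Concerning the reaction energy, the blind forecast of -35.0 kcal/mol for the reaction energy in electronic energy between the separate, relaxed molecules of the two sides at ωB97M-V/def2-TZVP//B3LYP-D3(BJ)/def2-SVP in the gas phase lies 2.7 kcal/mol over the calculated value.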